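`CN(C)[C@H]1[C@H](C#N)[C@@H:9]2[CH:1]=[CH:5][C@H:4]1[C:3](=O)[O:2]2`

Two saturated ring carbons flank the reacting atoms: the one next to C4 bears a dimethylamino group, and the one next to C9 bears a cyano group. A lactone bridge joins C4 and C9, with the carbonyl carbon C3 on C4 and the ring oxygen O2 on C9. The double bond C1-C5 links them on the other side. The step as drawn is `CN(C)[C@H]1[C@H](C#N)[C@@H:9]2[CH:1]=[CH:5][C@H:4]1[C:3](=O)[O:2]2>>O=[C:3]=[O:2].CN(C)[C@H]1[C@H](C#N)[CH:9]=[CH:1][CH:5]=[CH:4]1`.

As drawn, from left to right, this step is a retro-Diels-Alder loss of carbon dioxide from the bicyclic adduct of a 2-pyrone and an alkene.

Which bonds must change? C4-C3 and C9-O2 break, and O2-C3 rises to a double bond in the departing carbon dioxide. In the ring, C4-C5 and C1-C9 rise to double bonds, while C5-C1 drops to a single bond.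

What would one expect from these structures? The forecaster reasoned that the amino group next to C4 should stabilise positive character there as C4-C3 lengthens, which is probably mistaken, since a saturated carbon keeps the nitrogen out of conjugation with C4 and the usual polarity puts positive character on C9 instead. It also reasoned that the cyano group next to C9 should accept electron density from the departing oxygen side, which is probably mistaken too, since a departing oxygen tends to take electron density with it. The forecaster expected this supposed push and pull to lower the barrier relative to an unsubstituted lactone. The forecaster thought that forming very stable carbon dioxide should help as well. It argued that breaking two sigma bonds at once should still demand real energy. For the overall balance, the forecaster reasoned that a conjugated diene plus carbon dioxide should lie clearly below the ester. It also thought that a double bond gained and an ester lost would partly offset each other.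

How high is the climb? Unless something else is named, an energy here is an electronic energy at ωB97M-V/def2-TZVP on geometries from B3LYP-D3(BJ)/def2-SVP in the gas phase and a barrier is counted from the reactant at its lowest located minimum. The step faces a barrier of 41.0 kcal/mol at ωB97M-V/def2-TZVP//B3LYP-D3(BJ)/def2-SVP in the gas phase, in electronic energy, above the reactant at its lowest located minimum. The blind forecast of 30.0 kcal/mol for the barrier in electronic energy above the reactant at its lowest located minimum at ωB97M-V/def2-TZVP//B3LYP-D3(BJ)/def2-SVP in the gas phase lies 11.0 kcal/mol under the calculated value.

What does the kind of energy do to that figure? Zero-point energy yields a barrier of 38.5 kcal/mol at ωB97M-V/def2-TZVP//B3LYP-D3(BJ)/def2-SVP in the gas phase, in electronic energy with zero-point energy, above the reactant at its lowest located minimum. Enthalpy brings a barrier of 38.8 kcal/mol at ωB97M-V/def2-TZVP//B3LYP-D3(BJ)/def2-SVP in the gas phase, in enthalpy, above the reactant at its lowest located minimum. Free energy arrives at a barrier of 38.2 kcal/mol at ωB97M-V/def2-TZVP//B3LYP-D3(BJ)/def2-SVP in the gas phase, in free energy (harmonic, 1 atm), above the reactant at its lowest located minimum.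

The treatment of low modes after Grimme gives each vibration an entropy between that of a harmonic oscillator and that of a free rotor, closer to the rotor the softer the vibration, while zero-point energy and enthalpy stay harmonic. That treatment gives a barrier of 38.2 kcal/mol at ωB97M-V/def2-TZVP//B3LYP-D3(BJ)/def2-SVP in the gas phase, in free energy (low modes after Grimme, 1 atm), above the reactant at its lowest located minimum. A change of standard state brings a barrier of 38.2 kcal/mol at ωB97M-V/def2-TZVP//B3LYP-D3(BJ)/def2-SVP in the gas phase, in free energy (low modes after Grimme, 1 M), above the reactant at its lowest located minimum.

From where is the climb counted? The end of the path offers a starting point of its own, and there the calculation has a barrier of 41.0 kcal/mol at ωB97M-V/def2-TZVP//B3LYP-D3(BJ)/def2-SVP in the gas phase, in electronic energy, above the minimum at the reactant end of the path.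

Where does the step lead? The path ends with a reaction energy of -3.4 kcal/mol at ωB97M-V/def2-TZVP//B3LYP-D3(BJ)/def2-SVP in the gas phase, in electronic energy, between the minima at the two ends of the path. The same minima show a reaction energy of -6.8 kcal/mol at B3LYP-D3(BJ)/def2-SVP in the gas phase, in electronic energy, between the minima at the two ends of the path. The products, once apart, show a reaction energy of -0.5 kcal/mol at ωB97M-V/def2-TZVP//B3LYP-D3(BJ)/def2-SVP in the gas phase, in electronic energy, between the separate, relaxed molecules of the two sides. The blind forecast of -15.0 kcal/mol for the reaction energy in electronic energy between the separate, relaxed molecules of the two sides at ωB97M-V/def2-TZVP//B3LYP-D3(BJ)/def2-SVP in the gas phase lies 14.5 kcal/mol under the calculated value.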